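The reaction `C[Si](C)(C)[CH:7]=[N+:6]=[N-:3].N#CC[C:2]#[CH:4]>>C[Si](C)(C)[C@@H:7]1[N:6]=[N:3][CH:4]=[C:2]1CC#N` joins a diazo compound to a terminal alkyne. The diazo carbon C7 carries a trimethylsilyl group and a hydrogen, and N3 is the terminal nitrogen of the diazo group. Two bonds form, C7-C2 and N3-C4, and a five-membered ring closes that holds C7, N6, N3, C4 and C2. In the drawn product C7-N6 drops to a single bond, and C2-C4 is a double bond. The diazo partner `C[Si](C)(C)C=[N+]=[N-]` is common to both reactions. The alkyne `[CH:4]#[C:2]CC#N` carries a cyanomethyl group on C2, and the alkyne `[CH:4]#[C:2]C(F)F` carries a difluoromethyl group at that position. C4 bears a hydrogen in both. The one change sits on an atom that gains a bond: C2, the alkyne carbon that meets the diazo carbon. In the cyanomethyl group a methylene stands between C2 and the cyano group, and in the difluoromethyl group the two fluorines sit on the carbon attached to C2.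

The forecaster reasoned that the barrier would answer mainly to how strongly the group on C2 draws electron density from the alkyne. Both groups were thought to act through induction. Two fluorines on the attached carbon should withdraw strongly and should stabilise the transition state more than one cyano group a methylene away. The difluoromethyl group should also make C2 a better partner for C7. The forecaster concluded that the difluoromethyl member would have the lower barrier and guessed a figure for the gap.

Energies are given in electronic energy at ωB97M-V/def2-TZVP//B3LYP-D3(BJ)/def2-SVP in the gas phase and a barrier is counted from the separated molecules, unless something else is named. As for the two barriers, the blind forecast that the difluoromethyl member would have the lower barrier holds: the barrier in electronic energy above the separated molecules at ωB97M-V/def2-TZVP//B3LYP-D3(BJ)/def2-SVP in the gas phase for the difluoromethyl member, 11.8 kcal/mol, is lower than that for the cyanomethyl member, 15.7 kcal/mol. The blind forecast of 1.2 kcal/mol for the gap by which the difluoromethyl member would lie below the other, both barriers taken in electronic energy above the separated molecules at ωB97M-V/def2-TZVP//B3LYP-D3(BJ)/def2-SVP in the gas phase, came out 2.7 kcal/mol too small. In the calculation, the barrier in electronic energy above the separated molecules at ωB97M-V/def2-TZVP//B3LYP-D3(BJ)/def2-SVP in the gas phase of the cyanomethyl member lies 3.9 kcal/mol above that of the difluoromethyl member.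

For the transition states, the bond orders are of Wiberg's kind, in the IAO basis and the charges are IAO charges, at B3LYP-D3(BJ)/def2-SVP. At the transition state of each member the reacting atoms form a ring of five atoms. The transition state is early in both members. The new bond at the changed position is C7-C2, and its alkyne end is C2. At that atom, the charge on C2 at the transition state of the cyanomethyl member, -0.07 e, is more positive than that at the transition state of the difluoromethyl member, -0.12 e. The other new bond, N3-C4, has its alkyne end at C4. Here the charge on C4 at the transition state of the difluoromethyl member, -0.21 e, is more positive than that at the transition state of the cyanomethyl member, -0.24 e. For the remaining measures of the step, the two members are about the same in the mean share of their change in bond order that the two forming bonds have made, the charge on C7, the charge on N3 and the synchronicity, all at the transition state.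

The step ends at the rings `C[Si](C)(C)[C@@H]1N=NC=C1CC#N` and `C[Si](C)(C)[C@@H]1N=NC=C1C(F)F`. For these two products, the reaction energy in electronic energy between the separate, relaxed molecules of the two sides at ωB97M-V/def2-TZVP//B3LYP-D3(BJ)/def2-SVP in the gas phase for the cyanomethyl member, -59.0 kcal/mol, is higher than that for the difluoromethyl member, -61.7 kcal/mol. A second pair of barriers closes the comparison: the barrier in electronic energy above the separated molecules at B3LYP-D3(BJ)/def2-SVP in the gas phase for the cyanomethyl member, 10.9 kcal/mol, is higher than that for the difluoromethyl member, 5.3 kcal/mol.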